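`C/[N+:8]([CH2-:5])=[CH:3]\C#N.N#CC[CH:7]=[CH2:1]`

A cyano group sits directly on C3 of the ylide, and a cyanomethyl group sits on C7 of the alkene, in `C/[N+:8]([CH2-:5])=[CH:3]\C#N.N#CC[CH:7]=[CH2:1]>>C[N:8]1[CH2:5][CH2:1][C@H:7](CC#N)[C@H:3]1C#N`. As drawn, from left to right, this step is a 1,3-dipolar cycloaddition of an azomethine ylide to an alkene.

What is each molecule? The ylide `[CH2-:5]/[N+:8](C)=[CH:3]/C#N` has a chain of three heavy atoms, C5, N8 and C3, with N8 at its centre. N8 carries the positive formal charge and a methyl group, and it has no hydrogen. C5 is a methylene end with the negative formal charge. C3 has one hydrogen and the cyano group, and a double bond joins it to N8. The alkene `[CH2:1]=[CH:7]CC#N` is terminal: C1 is a methylene end with two hydrogens, and C7 has one hydrogen and the cyanomethyl group. In that group a methylene carbon stands between C7 and the cyano group.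

Which bonds change? Two carbon-carbon bonds form between the molecules. C5-C1 forms between the two methylene ends. C3-C7 forms between the two carbons that bear the substituents. The C7-C1 double bond drops to a single bond, and so does the C3-N8 double bond. No bond of the methyl group or of either cyano group changes.

What is new in the product? The molecule `C[N:8]1[CH2:5][CH2:1][C@H:7](CC#N)[C@H:3]1C#N` has one new ring, a saturated five-membered ring of one nitrogen and four carbons. It carries no formal charge. N8 is now a ring nitrogen with its methyl group, and C5 and C1 are neighbouring ring methylene groups. C3 bears the cyano group and C7 the cyanomethyl group, and both are drawn as stereocentres.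

Gas phase, electronic energies, barriers from the complex of the two partners; the geometries come from B3LYP-D3(BJ)/def2-SVP. From the separated molecules this step's barrier at M06-2X/def2-TZVP reads -0.8 kcal/mol: the minus sign means that the saddle point lies below them; they first bind to a complex 8.2 kcal/mol below them, and from that complex the barriers here are counted.

From M06-2X/def2-TZVP to ωB97M-V/def2-TZVP this step's barrier goes from 7.4 kcal/mol to 7.2 kcal/mol: by -0.2 kcal/mol. For that change the class's median is -0.3 kcal/mol over 308 steps computed alike; eight of ten lie between -0.6 kcal/mol and +0.2 kcal/mol; this step lies inside that span. Between M06-2X/def2-TZVP and ωB97M-V/def2-TZVP the class's median move is small, -0.3 kcal/mol: on a next step of this class computed alike it is the allowance that counts: 0.5 kcal/mol around the barrier at M06-2X/def2-TZVP with the median added, as in eight of ten or more of these steps. For this step too the sum came within the allowance: 7.1 kcal/mol, 0.1 kcal/mol from its barrier at ωB97M-V/def2-TZVP; with nothing added the two barriers lie 0.2 kcal/mol apart; this step is itself among the 308 steps counted.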